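`CC(O[CH:2]=[O:9])C(N)=O.[H][H]`

Two bonds have to be made, C2-Ha and O9-Hb, and one has to be broken, Hb-Ha, in `CC(O[CH:2]=[O:9])C(N)=O.[H][H]>>CC(O[CH2:2][OH:9])C(N)=O`. The class of this step gathers steps that start from two molecules, drawn from a public data set and recomputed at one level, in each of which, as here, a carbon-hydrogen bond forms, a hydrogen-oxygen bond forms, a hydrogen-hydrogen bond breaks and a carbon-oxygen double bond becomes a single bond. In the steps of one class the same bonds change and the same ones share an atom; the members have at most 9 non-hydrogen atoms. One molecule, `CC(O[CH:2]=[O:9])C(N)=O`, is a formate ester: C2 is the formyl carbon, and it carries one hydrogen of its own, the doubly bonded O9 and the ester oxygen. That ester oxygen is tied to a carbon that bears a methyl group, one hydrogen and a primary amide group, whose nitrogen carries two hydrogens. The other molecule, `[H][H]`, is plain dihydrogen, with Hb and Ha joined to each other and to nothing else. The dihydrogen adds across C2-O9, Ha on the carbon and Hb on the oxygen, and C2-O9 drops to a single bond. At the saddle point the reacting atoms C2, O9, Hb and Ha form a ring of four atoms. The product, `CC(O[CH2:2][OH:9])C(N)=O`, is a hemiacetal: C2 now bears two hydrogens, O9 and the oxygen that links it to the rest of the molecule, and O9 is a hydroxyl oxygen that bears Hb. Measured from the separated molecules, the two barriers share one level, B3LYP-D3(BJ)/def2-SVP in the gas phase, which also gave geometries and harmonic frequencies; in this class two molecules meet at the saddle point. At absolute zero the vibrations still hold energy, the zero-point energy; its change up to the saddle point corrects the electronic barrier. This step has an electronic barrier of 67.2 kcal/mol; with zero-point energy it stands at 69.0 kcal/mol: a correction of +1.8 kcal/mol. Four in five of 44 counted steps of the class show a correction from +1.1 kcal/mol to +3.0 kcal/mol, median +1.8 kcal/mol; this step's correction lies inside that range. An estimate for a further step of the class: its electronic barrier and 1.8 kcal/mol on top, give or take 1.2 kcal/mol; at least four counted steps in five bear that out. Checked on this step itself: 69.0 kcal/mol from the rule, 69.0 kcal/mol from the calculation, a distance of 0.0 kcal/mol, inside the margin.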